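`COC(=O)[C:6](C#N)=[N+:3]=[N-:2].N#CC[CH:7]=[CH2:8]`

On seeing the two structures, the forecaster thought of a dipole closing onto an alkene in one kinetic event. The forecaster pictured the terminal nitrogen and the carbon of the diazo unit reaching across the two alkene carbons, and it reasoned that no bond would have to be given up outright. What can be read off the drawing is this: the diazo carbon C6 carries a methyl ester group and a cyano group, N3 sits between C6 and the terminal N2, and the alkene has a methylene end, C8, and an inner carbon, C7, which bears a cyanomethyl group. In the product C6, N3, N2, C7 and C8 make up one ring, and N3 and N2 share a double bond.

The forecaster reasoned that the two groups on C6 should pull electron density away from it, so that C6 would be the electrophilic end of the dipole and N2 the nucleophilic one, a mistaken ranking, since in a diazo compound the nucleophilic end is the carbon. The alkene was thought to be essentially unactivated, and its cyanomethyl group was expected to withdraw only weakly through the saturated carbon. The forecaster judged that C8 should be the richer and the more accessible end of the alkene. It reasoned that the bond from C6 to C8 would therefore run ahead, and that N2 would still stand at a greater distance from C7 at the saddle point. On the energy, the forecaster argued from the same mistaken ranking that the ester should keep C6 electrophilic, but that an alkene of weak donating power would make the pairing imperfect, so the climb was expected to lie somewhat above that of an ideally activated pair. The forecaster concluded that a ring only partly closed, with both new bonds still stretched, should place the transition state in the middle of the path.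

Now the calculation. For the naming, partner A is `COC(=O)[C:6](C#N)=[N+:3]=[N-:2]`, which bears N2, N3 and C6, and partner B is `[CH2:8]=[CH:7]CC#N`, which bears C7 and C8. The reacting atoms form a ring of five atoms at the saddle point, with the ester carbonyl group and the C6-N3 bond in the arrangement termed s-trans. The new carbon-carbon contact comes out of the optimised structure as a C6-C8 distance of 2.21 Å at the transition state, against a C6-C8 distance of 1.55 Å at the product end of the path. The blind forecast of 2.22 Å for C6-C8 at the transition state was 0.01 Å too long, which counts as a hit. The contact from nitrogen to carbon is found as an N2-C7 distance of 2.14 Å, and the closed ring has an N2-C7 distance of 1.48 Å at the product end of the path. For this second distance, the blind forecast of 2.50 Å for N2-C7 at the transition state was 0.36 Å too long.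

Distances alone do not say how much bonding is in place, and a second measure is needed: the bond orders are of Wiberg's kind, in the IAO basis and the charges are IAO charges, at B3LYP-D3(BJ)/def2-SVP. By this measure the bond order of C6-C8 at the transition state, 0.36, and that of N2-C7, 0.37, are about the same. The bonds already present in the two molecules appear at the same point as C8-C7 with a bond order of 1.52 at the transition state, C6-N3 with a bond order of 1.15 and N3-N2 with a bond order of 2.28. Over the course of the reaction along the path C6-C8 and N2-C7 change together, and the path has a single stage. How far along does the saddle point lie? The measure of progress says that on average the two forming bonds stand at 38% of their change in bond order at the transition state. On the position along the path, the blind forecast that the transition state would be central does not hold: the transition state is early.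

The frontier orbitals of the two molecules can be set against each other as well: the gap from the HOMO of partner A to the LUMO of partner B at B3LYP-D3(BJ)/def2-SVP, 7.2 eV, is larger than the gap from the HOMO of partner B to the LUMO of partner A at B3LYP-D3(BJ)/def2-SVP, 4.8 eV.

The energies remain, and their convention is stated once: unless something else is named, an energy here is an electronic energy at M06-2X/def2-TZVP on geometries from B3LYP-D3(BJ)/def2-SVP in the gas phase, and a barrier is counted from the separated molecules. The ring closure as a whole comes with a -25.8 kcal/mol reaction energy in electronic energy between the separate, relaxed molecules of the two sides at M06-2X/def2-TZVP//B3LYP-D3(BJ)/def2-SVP in the gas phase. To reach the saddle point the two molecules have to surmount a barrier of 21.4 kcal/mol in electronic energy above the separated molecules at M06-2X/def2-TZVP//B3LYP-D3(BJ)/def2-SVP in the gas phase. The blind forecast of 16.5 kcal/mol for the barrier in electronic energy above the separated molecules at M06-2X/def2-TZVP//B3LYP-D3(BJ)/def2-SVP in the gas phase was 4.9 kcal/mol too low.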